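A: On seeing `C#[C:3]/[C:6](N)=[N:4]\[C:7](C)=O`, the forecaster thought of the four reacting atoms C3, C6, N4 and C7 as a tight ring. It reasoned that overlap in so small a ring would be poor and that the barrier should therefore be large.

B: Did it expect anything to ease that?

A: The forecaster reasoned that the acyl carbon C7 could accept the incoming alkynyl carbon. It thought that C3 would carry negative charge well and could bridge between its two partners. It also argued that the amino group on C6 should support the nitrile-like character developing there. The forecaster concluded that these features would take something off the barrier without making it small.

B: And the geometry?

A: The forecaster judged that parting C3 from C6 would be the costly event, and it expected that bond to be stretched well beyond its reactant length. It reasoned that the small ring would keep C7 and C3 close, so the new bond should be fairly short at the saddle point. The forecaster pictured the nitrile as substantially made and the acyl group as largely handed over, and it expected a late transition state.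

B: Let me fix what the drawings alone say. C7-C3 forms, C6-C3 breaks and C7-N4 breaks. The products are `C#CC(C)=O` and `N#CN`. What stands behind the numbers?

The RGD1 data set reports no path followed from this saddle point at a DFT level; it assigned the saddle point to this reaction with a trained classifier. The saddle point and the energies are the set's: electronic energies at B3LYP-D3/TZVP in the gas phase, each side as the set optimised it, each molecule on its own. Ours, at B3LYP-D3(BJ)/def2-SVP on the set's geometries, are the bond orders (Wiberg, IAO basis) and the IAO charges.

A: Take the new bond to begin with. The optimised saddle point has C7-C3 at 1.88 Å at the transition state. On that distance, the forecast of 1.90 Å for C7-C3 came out 0.02 Å too long, which counts as a hit.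

B: What about the bond from C3 to the amidine carbon?

A: The same structure shows C6-C3 at 1.95 Å. The forecast of 2.00 Å for C6-C3 came out 0.05 Å too long, which counts as a hit.

B: And side by side?

A: C7-C3 at the transition state, 1.88 Å, is shorter than C6-C3, 1.95 Å. The third changing bond of the ring appears with C7-N4 at 1.85 Å at the transition state.

B: Lengths are one measure. What do the bond orders say?

A: The analysis assigns a C7-C3 bond order of 0.48, a C6-C3 bond order of 0.39 and a C7-N4 bond order of 0.45. The bond that becomes the nitrile carries a C6-N4 bond order of 2.16.

B: How far has each come, as a share of its change?

A: C7-C3 has made 45% of its change in bond order, and C6-C3 has made 63% of its change in bond order. C7-N4 has made 59% of its change in bond order. Comparing the two bonds at C3, at the transition state, C7-C3 is less advanced than C6-C3.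

B: And over all three?

A: On average the three forming and breaking bonds stand at 56% of their change in bond order at the transition state. As to where the saddle point sits between the two sides, the blind forecast that the transition state would be late does not hold: this is a central transition state.

B: Now the energies. How do the two sides compare?

A: The computed balance is a reaction energy that comes to 23.7 kcal/mol. For the back reaction there is a reverse barrier above the separate products that comes to 58.5 kcal/mol.

B: And the forward climb?

A: The calculation finds an 82.1 kcal/mol barrier above the reactant. For this height, the blind forecast of 75.0 kcal/mol for the barrier came out 7.1 kcal/mol too low.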